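Before any number, ask what the drawing itself settles: `C[c:7]1[n:2][n:5][cH:9][n:1][n:11]1.CS(=O)(=O)/[CH:10]=[CH:4]/C>>CS(=O)(=O)[C@H:10]1[C@H:9]2[N:5]=[N:2][C@:7](C)([N:11]=[N:1]2)[C@@H:4]1C`. C7 carries a methyl group and C9 a hydrogen, and these two carbons belong to a six-membered ring with four nitrogens, N2 and N5 on one side, N1 and N11 on the other. C10 carries the methylsulfonyl group and C4 a methyl group, and the two are joined by a trans double bond. The step drawn here, read from left to right, is a Diels-Alder reaction of an azine with an alkene. What must change? The bonds C7-C4 and C9-C10 form, C4-C10 drops to a single bond, and N11-N1 and N2-N5 rise to double bonds.

What would one expect from the structures alone? The forecaster reasoned that the ring should be an electron-poor, reactive diene. It expected the sulfonyl group on C10 to withdraw electron density from the dienophile, and it judged this pairing mismatched. The forecaster reasoned that the mismatch would push the barrier up, while the reactive ring should pull it back. The methyl group on C7 was thought to raise it a little further. The forecaster reasoned that two sigma bonds replacing two pi bonds should release energy, and it judged that the ring's lost stabilisation and the tension of the new bicycle would cancel a good part of that gain. The reaction should still end downhill.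

Which energy, though, and counted from where? Unless something else is named, an energy here is an electronic energy at ωB97M-V/def2-TZVP on geometries from B3LYP-D3(BJ)/def2-SVP in the gas phase, and a barrier is counted from the separated molecules. The climb to the saddle point comes out as a barrier of 17.8 kcal/mol in electronic energy above the separated molecules at ωB97M-V/def2-TZVP//B3LYP-D3(BJ)/def2-SVP in the gas phase. The blind forecast of 22.0 kcal/mol for the barrier in electronic energy above the separated molecules at ωB97M-V/def2-TZVP//B3LYP-D3(BJ)/def2-SVP in the gas phase lies 4.2 kcal/mol over the calculated value. And the product end of the step? The calculation arrives at a reaction energy in electronic energy between the separate, relaxed molecules of the two sides at ωB97M-V/def2-TZVP//B3LYP-D3(BJ)/def2-SVP in the gas phase that comes to -22.2 kcal/mol. The blind forecast of -20.0 kcal/mol for the reaction energy in electronic energy between the separate, relaxed molecules of the two sides at ωB97M-V/def2-TZVP//B3LYP-D3(BJ)/def2-SVP in the gas phase lies 2.2 kcal/mol over the calculated value.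

Is that barrier the whole answer? Two partners offer two starting points. The same saddle point also carries a barrier of 25.4 kcal/mol in electronic energy above the complex of the two partners at ωB97M-V/def2-TZVP//B3LYP-D3(BJ)/def2-SVP in the gas phase. How wide is the gap between the two zeros? Counted from the complex of the two partners the barrier in electronic energy at B3LYP-D3(BJ)/def2-SVP in the gas phase is 12.6 kcal/mol higher than counted from the separated molecules. The depth of the complex is no sharp number here: in a double-zeta basis close partners borrow each other's basis functions, and that lowers both the complex and the transition state by a few kcal/mol against the separated molecules.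

What happens with the same structures and other levels? Keeping the structures of the saddle point and of the minima on both sides as B3LYP-D3(BJ)/def2-SVP gave them, the barrier in electronic energy above the separated molecules in the gas phase is 11.2 kcal/mol at B3LYP-D3(BJ)/def2-SVP, 13.4 kcal/mol at M06-2X/6-31G(d), 17.2 kcal/mol at ωB97X-D/6-311+G(d,p) and 17.8 kcal/mol at ωB97M-V/def2-TZVP. How large is each shift on its own? In electronic energy in the gas phase, the change from B3LYP-D3(BJ)/def2-SVP to M06-2X/6-31G(d)//B3LYP-D3(BJ)/def2-SVP raises the barrier, counted from the separated molecules, by 2.2 kcal/mol. The second comparison runs the same way: in electronic energy in the gas phase, the change from B3LYP-D3(BJ)/def2-SVP to ωB97X-D/6-311+G(d,p)//B3LYP-D3(BJ)/def2-SVP raises the barrier, counted from the separated molecules, by 6.0 kcal/mol.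

One question remains: what does a surrounding medium do to the count? Going from the gas phase to a conductor-like polarizable continuum model of toluene at B3LYP-D3(BJ)/def2-SVP, in electronic energy, moves the barrier, counted from the separated molecules, by 0.7 kcal/mol, which counts as about the same. The second model of that solvent gives its own answer: going from the gas phase to the SMD (solvation model based on density) continuum model of toluene at B3LYP-D3(BJ)/def2-SVP, in electronic energy, raises the barrier, counted from the separated molecules, by 3.4 kcal/mol. The other solvent comes next. Going from the gas phase to a conductor-like polarizable continuum model of acetonitrile at B3LYP-D3(BJ)/def2-SVP, in electronic energy, raises the barrier, counted from the separated molecules, by 1.2 kcal/mol. Its second model closes the list: going from the gas phase to the SMD (solvation model based on density) continuum model of acetonitrile at B3LYP-D3(BJ)/def2-SVP, in electronic energy, raises the barrier, counted from the separated molecules, by 2.3 kcal/mol.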